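`C[C:7](CC[C:4](O)([OH:8])[CH3:10])=[O:1]>>C[C:7](CC[C:4](O)=[O:8])([OH:1])[CH3:10]` is the first reaction, and `C/[C:14](O)=[C:9](/C)[C:12](C)(C)[OH:6]>>C[C:14](O)([OH:6])[C:9](C)=[C:12](C)C` is the second reaction. Of the keto diol that passes a methyl group and a hydrogen across its chain and the enol that passes a hydroxyl group along its carbons, which has the higher barrier, and how far apart do the two stand once I reach free energy?

I begin with the first reaction and read its start atom by atom: `C[C:7](CC[C:4](O)([OH:8])[CH3:10])=[O:1]`. I see a straight chain of six carbons. A methyl group caps the end next to C7. C7 has O1 on it by a double bond, and that is a ketone. Two methylene groups link C7 to C4. C4 carries two hydroxyl groups and the methyl carbon C10. That carbon is a geminal diol. One of its hydroxyl groups is O8 with its hydrogen H8. The other has no label, and I leave it aside.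

Now I trace each labelled atom into the end of the reaction: `C[C:7](CC[C:4](O)=[O:8])([OH:1])[CH3:10]`. C10 is bonded to C7 there. C4-C10 breaks and C10-C7 forms. The former H8 is bonded to O1 there. O8-H8 breaks and O1-H8 forms. I count two bonds that form and two that break. C4-O8 rises to a double bond. C7-O1 drops to a single bond. The six atoms C4, C10, C7, O1, H8 and O8 form a ring at the transition state.

At the end I find two new groups. C4 is now the carbon of a carboxylic acid, with O8 as its carbonyl oxygen and the unlabelled hydroxyl group beside it. C7 is now a tertiary alcohol carbon, with O1 as its oxygen and two methyl groups on it. The ketone is gone and the diol is gone.

Now the second reaction, starting from `C/[C:14](O)=[C:9](/C)[C:12](C)(C)[OH:6]`. I see a carbon-carbon double bond between C14 and C9. C14 carries a hydroxyl group and a methyl group, and that makes the start an enol. C9 carries one methyl group and is bonded to C12. C12 carries two methyl groups and the oxygen O6, and O6 has its hydrogen. That end is a tertiary alcohol.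

I trace the atoms into `C[C:14](O)([OH:6])[C:9](C)=[C:12](C)C`. O6 is bonded to C14 there. C12-O6 breaks and C14-O6 forms. I count one bond that forms and one that breaks. C14-C9 drops to a single bond. C12-C9 rises to a double bond. The four atoms C14, C9, C12 and O6 form a ring at the transition state. At the end C14 carries two hydroxyl groups and a methyl group, which makes a geminal diol. C9 and C12 share the double bond, with three methyl groups around it. Every hydrogen in this drawing keeps the atom it started on.

Now I compare what the two drawings carry. The first has six carbons and three oxygens. The second has seven carbons and two oxygens. A geminal diol appears in both, at the start of the first reaction and at the end of the second reaction. A carbonyl group stands on both sides of the first reaction, on different carbons. A carbon-carbon double bond stands on both sides of the second reaction, on different pairs of carbons. The first reaction moves a methyl carbon and a hydrogen between two parts of a chain. The second moves an oxygen, with its hydrogen, across one carbon. The hydrogens at the start of the first reaction sit on methyl, methylene and hydroxyl groups. Those at the start of the second sit on methyl and hydroxyl groups.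

Side by side, in the first reaction a hydrogen is among the atoms whose bonds form or break, in the second reaction none is; both start from one molecule and end as one; the two are paired because their electronic barriers lie within 5.0 kcal/mol, their heavy atoms within three, they share no molecule and are not of one class.

All barriers here stand at ωB97M-V/def2-TZVP on geometries from B3LYP-D3(BJ)/def2-SVP in the gas phase; each barrier is counted from the minimum at the reactant end of the path. A frequency calculation at B3LYP-D3(BJ)/def2-SVP gives the zero-point and thermal terms; the temperature is 298.15 K.

For the first reaction, in kcal/mol: 62.3 in electronic energy, 58.2 with zero-point energy, 57.9 as an enthalpy, 59.0 as a free energy (harmonic, 1 atm), 58.7 as a free energy (low modes after Grimme, 1 M).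

The barrier of the second reaction, kind by kind, in kcal/mol: 60.3 (electronic energy), 58.1 (with zero-point energy), 58.1 (enthalpy), 58.5 (free energy, harmonic, 1 atm), 58.1 (free energy, low modes after Grimme, 1 M).

Moving the standard state from 1 atm to 1 M leaves both free-energy barriers as they are: in each reaction one species goes in and one saddle point comes out. What is left of the last step once the standard state is set aside, about -0.3 in the first reaction and about -0.3 kcal/mol in the second, is the low modes' treatment after Grimme.

The first reaction's barrier is the higher by 2.0 kcal/mol in electronic energy; in free energy (low modes after Grimme, 1 M) no more than 1.0 kcal/mol lies between the two. Zero-point energy changes the first reaction's barrier less the second's by -1.9, the step to enthalpy by -0.3, the step to free energy by +0.7 and the last step by +0.1 kcal/mol: -1.4 kcal/mol in all, from +2.0 kcal/mol in electronic energy to +0.6 kcal/mol in free energy (low modes after Grimme, 1 M); a plus raises the first reaction's barrier against the second's. No other step moves the gap as far as zero-point energy does; that step leads in 74 of every 100 pairs of this kind (a hydrogen at the changing bonds in one reaction alone; both from one molecule to one) chosen as this one is, computed alike, in which one step leads at all; the parts of zero-point energy and of the step to free energy have opposite signs. With zero-point energy the first reaction's barrier changes by -4.1 and the second reaction's by -2.2 kcal/mol: the lower step is the first reaction's.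

O8-H8 breaks on the hydroxyl group at C4 of the keto diol, and H8 ends on O1 at the ketone end of the chain.

Counted off the drawings, the first reaction has twelve bonds to hydrogen at its start and the second fourteen. The first reaction has twelve modes above 2,500 cm-1 in the reactant and eleven at the saddle point; the second has fourteen and fourteen; in both the first count equals the number of bonds to hydrogen atoms; O8-H8, the one bond to hydrogen that breaks in the first reaction, stands beside one such mode that is missing at its saddle point; the second reaction has no bond to hydrogen that breaks and keeps every such mode. Of the two zero-point steps the modes above 2,500 cm-1 give -5.2 in the first reaction and -0.2 kcal/mol in the second, the lower in the first reaction; all other modes together give +1.1 in the first and -2.0 kcal/mol in the second. In this pair, as in 79 of 100 of its kind, the lower zero-point step is that of the reaction with a hydrogen among the atoms whose bonds form or break; here every pair of the kind is counted, whichever step leads, and only the two zero-point steps are compared. Stretches of bonds to hydrogen make up the modes above 2,500 cm-1; the first reaction's saddle point has one such stretch fewer than the reactant, that of the bond to hydrogen that breaks, and that stretch's zero-point energy comes off the barrier; of the gap of 5.0 kcal/mol that the modes above 2,500 cm-1 put between the two zero-point steps, all other modes together close 3.1 kcal/mol again.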